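Let us put both partners on the board and read them as drawn. The ketene is `C[CH:6]=[C:5]=O`. C6 carries a methyl group and one hydrogen, and it is doubly bonded to C5. C5 in turn is doubly bonded to an oxygen that bears no label, and that oxygen keeps its double bond to C5 in the product. The other partner is `[N-:7]=[N+:8]=[O:2]`, three atoms in a row. N7 is the terminal nitrogen with the formal negative charge, N8 is the central nitrogen with the formal positive charge, and O2 is the terminal oxygen.

The product is `C[CH:6]1[N:7]=[N:8][O:2][C:5]1=O`. We walk round its ring: C6, N7, N8, O2, C5, and back to C6, five atoms as drawn, with the carbonyl oxygen and the methyl group outside the ring. So two bonds form. C6-N7 forms between the methyl-bearing carbon and the terminal nitrogen. C5-O2 forms between the carbonyl carbon and the terminal oxygen. In the drawing C6-C5 drops to a single bond, and O2-N8 drops to a single bond as well. The formal charges on N7 and N8 are gone in the product.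

That leaves us with things the drawing is silent on. Where on the path does the transition state lie? How high is it? Do the two new bonds close together or one after the other?

We need two conventions on the board. On the bonds, by bond order is meant the Wiberg bond order in the IAO basis. On the energies, energies are given in electronic energy at B3LYP-D3(BJ)/def2-SVP in the gas phase, unless something else is named, and a barrier is counted from the complex of the two partners.

Now we walk the path from the reactant end, and we keep our eyes on the two gaps, from C6 to N7 and from C5 to O2. In the calculation, at 3% of the stretch of the path in which the bonds change the electronic energy at B3LYP-D3(BJ)/def2-SVP in the gas phase is 19.2 kcal/mol above the complex of the two partners, with C6-N7 at 2.37 Å (bond order 0.08), C5-O2 at 2.52 Å (0.05).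

Next we ask where the top is. The computed path shows that the transition state comes at 33% of the stretch of the path in which the bonds change. The saddle point there stands at a barrier of 29.4 kcal/mol in electronic energy above the complex of the two partners at B3LYP-D3(BJ)/def2-SVP in the gas phase. Beside it we write the single-point value on the same geometry, a barrier of 34.0 kcal/mol in electronic energy above the complex of the two partners at ωB97M-V/def2-TZVP//B3LYP-D3(BJ)/def2-SVP in the gas phase.

Beyond the top we look at the same two contacts again, this time on the product side of the path. What does each of them look like there, and where is the energy? According to the calculation, at 74% of the stretch of the path in which the bonds change the electronic energy at B3LYP-D3(BJ)/def2-SVP in the gas phase is 4.6 kcal/mol above the complex of the two partners, with C6-N7 at 1.56 Å (bond order 0.93), C5-O2 at 1.80 Å (0.61).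

One question is still open on the board, the sequence of the two ring-closing bonds. As for that, along the path C5-O2 lags behind C6-N7.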